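`[CH2:1]=[N+:3]=[N-:9].C[C:2]([N+](=O)[O-])=[CH2:4]>>C[C@@:2]1([N+](=O)[O-])[N:9]=[N:3][CH2:1][CH2:4]1`

`[CH2:1]=[N+:3]=[N-:9].C[C:2](C=O)=[CH2:4]>>C[C@@:2]1(C=O)[N:9]=[N:3][CH2:1][CH2:4]1`

Each of the two reactions drawn here, read from left to right, is a 1,3-dipolar cycloaddition of a diazo compound to an alkene.

Single change: the group on C2 of the alkene, a nitro group in the nitro member and a formyl group in the formyl member. Everything else in the drawings is shared. The diazo partner is diazomethane, with its carbon C1 bonded to N3 and N3 bonded to the terminal N9; N3 carries the formal plus charge, N9 the formal minus. Each alkene has a terminal methylene, C4, double-bonded to C2, and C2 also bears a methyl group. The bond changes are the same for both members: C1-C4 forms and N9-C2 forms, C1-N3 drops to a single bond, and C4-C2 drops to a single bond. Note for later: the varied group sits directly on C2, an atom that gains a bond. Each product is a pyrazoline, a ring of five atoms running C2, N9, N3, C1, C4, with N3 and N9 doubly bonded. In it, C2 holds the methyl group and the varied group.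

Each structure is the one optimised at B3LYP-D3(BJ)/def2-SVP, whatever the level of its energy; both members' barriers are counted from the separated molecules; which barrier is the lower is said only for gaps over 1.0 kcal/mol; the barriers are given in electronic energy, in the gas phase.

At B3LYP/def2-SVP the calculation gives 11.8 kcal/mol for the nitro member and 14.2 kcal/mol for the formyl member: the nitro member has the lower barrier, by 2.4 kcal/mol.

At B3LYP-D3(BJ)/def2-SVP the barrier is 5.6 kcal/mol for the nitro member and 8.1 kcal/mol for the formyl member: the nitro member has the lower barrier, by 2.5 kcal/mol.

Set against B3LYP/def2-SVP, B3LYP-D3(BJ)/def2-SVP moves the nitro member's barrier by -6.2 kcal/mol and the formyl member's by -6.1 kcal/mol; the formyl member's barrier less the nitro member's makes a gap of +2.4 kcal/mol before the change and of +2.5 kcal/mol after, a move of 0.1 kcal/mol.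

Across 122 counted pairs of 139 reactions in this class, the same change of level moves a barrier by 7.0 kcal/mol in the median and a pair's gap by 0.5 kcal/mol, sizes without sign; eight of ten gaps move by 1.1 kcal/mol or less; among the 102 pairs with a called gap at B3LYP/def2-SVP the order is the same at B3LYP-D3(BJ)/def2-SVP for 97, the other way round for none and too close to call for 5; the count takes in this pair too.

Where a further pair of the class comes in, the gap at B3LYP-D3(BJ)/def2-SVP is estimated as the gap at B3LYP/def2-SVP, plus or minus 1.1 kcal/mol in eight cases of ten; the barriers themselves move at least twice as far: 7.0 kcal/mol in the median against 0.5 kcal/mol; what is counted is what the change of level does to a pair's gap, not the error of either level.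

Worked on this pair: a move of 0.1 kcal/mol, within the allowance of 1.1 kcal/mol; and the order stands: the lower barrier is the nitro member's at B3LYP/def2-SVP and at B3LYP-D3(BJ)/def2-SVP.

How often such an estimate holds was counted on some computed cases of the class; for further cases it may hold less often.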